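`C[N:9]=[N+:7]=[N-:2].COC(=O)O[CH:3]=[CH2:1]`

Five atoms make up the ring in which the bonds change: N9, N7 and N2 of the azide, and C1 and C3 of the alkene. Drawn with its labels, the reaction is `C[N:9]=[N+:7]=[N-:2].COC(=O)O[CH:3]=[CH2:1]>>COC(=O)O[C@H:3]1[N:2]=[N:7][N:9](C)[CH2:1]1`. The step drawn here, read from left to right, is a 1,3-dipolar cycloaddition of an azide to an alkene.

N9 carries the methyl group, N7 is the central nitrogen with the formal positive charge, and N2 is the terminal nitrogen with the formal negative charge. C3 carries the oxygen of the carbonate group, and C1 is the methylene end of the double bond. The carbonate runs on from that oxygen to a carbonyl carbon and a methoxy group; these atoms have no labels, and the drawing changes none of their bonds. The product as drawn has no formal charges.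

Two bonds form: N9-C1 joins the methylated nitrogen to the methylene end, and N2-C3 joins the terminal nitrogen to the carbon that bears the oxygen. C1-C3 drops to a single bond, and so does N9-N7. N7-N2 is drawn double on both sides. The new ring runs C3, N2, N7, N9, C1 and back to C3. Open so far are the place of the transition state on the path and the sequence of the two new bonds.

Following the path takes two conventions. For the energies, unless something else is named, barriers are counted from the complex of the two partners and given in electronic energy, in the gas phase, at B3LYP-D3(BJ)/def2-SVP. For the bonds, bond orders are Wiberg bond orders in the IAO basis. The atoms to look at are N9 and C1, then N2 and C3. 4% into the stretch of the path in which the bonds change, the electronic energy at B3LYP-D3(BJ)/def2-SVP in the gas phase stands at 9.0 kcal/mol above the complex of the two partners; N9-C1 is 2.49 Å long (bond order 0.07), N2-C3 is 2.56 Å long (0.06).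

Where does the transition state lie? The transition state comes at 43% of the stretch of the path in which the bonds change.

How far have the two forming bonds changed at that point? At the transition state the two forming bonds stand, on average, at 35% of their change in bond order; under 40% counts as early and over 60% as late, so it is early; the per cent of the stretch measures something else, the place on the way.

Which of N9-C1 and N2-C3 has come further there? At the transition state, N9-C1 and N2-C3 are about equally far along.

How high is the transition state? The calculation gives a 19.2 kcal/mol barrier at B3LYP-D3(BJ)/def2-SVP in the gas phase, in electronic energy, above the complex of the two partners. Beside it stands a 22.5 kcal/mol barrier at ωB97M-V/def2-TZVP//B3LYP-D3(BJ)/def2-SVP in the gas phase, in electronic energy, above the complex of the two partners.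

Do N9-C1 and N2-C3 change together, or one after the other? Along the path N9-C1 and N2-C3 change together. N9-C1 has made half of its change by 53% of the stretch of the path in which the bonds change, and N2-C3 has made half of its change by 55% of that stretch. The path has a single stage.

Now N9-C1 and N2-C3 once again, at the next point on the path. 77% into the stretch of the path in which the bonds change, the electronic energy at B3LYP-D3(BJ)/def2-SVP in the gas phase stands at 1.7 kcal/mol above the complex of the two partners; N9-C1 is 1.75 Å long (bond order 0.79), N2-C3 is 1.82 Å long (0.76). The path goes on beyond the point at 77% of that stretch: the energy there is still 26.1 kcal/mol above the minimum at the product end of the path. The step comes out with a reaction energy of -24.4 kcal/mol at B3LYP-D3(BJ)/def2-SVP in the gas phase, in electronic energy, between the minima at the two ends of the path.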